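Which bonds have to be made and which broken in `CCC[C:5]#[N+:3][S-:8].CS[CH:4]=[CH2:9]>>CCC[C:5]1=[N:3][S:8][CH2:9][C@@H:4]1SC`?

As drawn, from left to right, this step is a 1,3-dipolar cycloaddition of a nitrile sulfide to an alkene.

Two bonds form, C5-C4 and S8-C9. C5-N3 drops to a double bond, C4-C9 drops to a single bond, and neither comes apart.

What does the nitrile sulfide bring to these bonds? In `CCC[C:5]#[N+:3][S-:8]` three atoms stand in a row: C5, N3 and S8. C5 carries the propyl group and a triple bond to N3. N3 has a formal positive charge and bears nothing beyond C5 and S8. S8 stands at the end of the row, with a formal negative charge and N3 as its one neighbour.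

What does the alkene bring? In `[CH2:9]=[CH:4]SC` the double bond joins C4 and C9. C4 bears one hydrogen and a methylthio group, whose sulfur carries a methyl group. C9 is a methylene end with two hydrogens. The sulfur of the methylthio group has no label and is a different atom from S8; none of its bonds is among those that change.

Which end meets which? The labels pair C5 with C4, so the carbon with the propyl group is joined to the carbon with the methylthio group. They also pair S8 with the methylene end C9.

What is new in `CCC[C:5]1=[N:3][S:8][CH2:9][C@@H:4]1SC`? A ring of five atoms has closed, with one nitrogen, one sulfur and three carbons. The propyl group stands on C5 and the methylthio group on C4, which is drawn as a stereocentre, and no formal charge remains.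

Barriers from the separated molecules, in electronic energy, in the gas phase, on geometries optimised at B3LYP-D3(BJ)/def2-SVP. At B3LYP/def2-SVP this step's barrier is 15.8 kcal/mol, at B3LYP-D3(BJ)/def2-SVP 5.6 kcal/mol: a move by -10.2 kcal/mol. That move has a median of -9.6 kcal/mol in its class (453 steps computed alike) and runs from -11.5 kcal/mol to -7.5 kcal/mol in eight of ten: this step lies inside that span. What to allow for on a next step of this class computed alike: 2.1 kcal/mol around the barrier at B3LYP/def2-SVP with the class's median added, as in eight of ten or more of these steps. This step's own sum, 6.2 kcal/mol, misses its barrier at B3LYP-D3(BJ)/def2-SVP by 0.6 kcal/mol: within the allowance.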